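Bonds to make and break in `COB(OC)[C@@H]1[C@@H](C)[C@H:8]2[CH:5]=[CH:4][C@@H:2]1[C:3](=O)[O:1]2>>O=[C:3]=[O:1].COB(OC)[C@@H]1[C@@H](C)[CH:8]=[CH:5][CH:4]=[CH:2]1`: nothing has to be made between atoms that are apart, while C2-C3 and C8-O1 break, and C3 leaves with O1 as carbon dioxide.

Reactant: one molecule in which C2 and C8 are linked three ways. Link one runs through C3 and O1: C3 sits on C2, carries a carbonyl oxygen and is singly bonded to O1, and O1 sits on C8. Link two is the C4-C5 double bond, with C4 on C2 and C5 on C8. Link three is a pair of unlabelled ring carbons, each with one hydrogen: the one on C2 bears a dimethoxyboryl group, the one on C8 bears a methyl group. C2 and C8 each hold one hydrogen and no other group.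

Now the changes at the remaining bonds. O1-C3 rises to a double bond in the carbon dioxide. C2-C4 rises to a double bond, C5-C8 rises to a double bond, and C4-C5 drops to a single bond. What remains is a six-membered carbon ring with two double bonds joined by a single bond. At C2 and C8, a hydrogen and two ring neighbours are all that is left.

The numbers of 30 reactions of our own computing, each, as drawn, a retro-Diels-Alder loss of carbon dioxide from the bicyclic adduct of a 2-pyrone and an alkene, stand together on a card (a summary in numbers, counted over reactions of one class) of this reaction's class; all of them start from the adduct of 2-pyrone, methyl 2-pyrone-3-carboxylate or methyl 2-pyrone-5-carboxylate, and an alkene that bears two or three groups on its double bond. All energies here are electronic, at ωB97M-V/def2-TZVP//B3LYP-D3(BJ)/def2-SVP in the gas phase, and a barrier is measured from the minimum at the reactant end of the path. The barriers on the card centre on a median of 38.5 kcal/mol and, for eight of ten, stay between 37.2 kcal/mol and 40.1 kcal/mol. How far the median of the others carries as an estimate, the members show: left out in turn and given it, they are missed by 1.2 kcal/mol on the mean; for 93% of them it lies within two kcal/mol. Made without this reaction, the estimate is 38.5 kcal/mol. This reaction's barrier from the calculation itself is 38.1 kcal/mol. Against the card's middle eight tenths this barrier lies inside the span. Estimate and calculation lie 0.4 kcal/mol apart, the estimate too high; on the mean the card errs by 1.2 kcal/mol, so this miss is the smaller. At the saddle point, the card has C2-C3 between 1.77 Å and 1.85 Å in eight of ten reactions and estimates 1.81 Å; calculated: 1.77 Å; the card has C8-O1 between 2.11 Å and 2.23 Å in eight of ten reactions and estimates 2.17 Å; calculated: 2.23 Å.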